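`COC[C:4](=[O:2])[N-:9][N+:5]#[C:6]c1ccccc1`

Groups at the reacting atoms, straight off the drawing: a methoxymethyl group sits on the carbonyl carbon C4, and a phenyl ring sits on C6. The whole step as drawn: `COC[C:4](=[O:2])[N-:9][N+:5]#[C:6]c1ccccc1>>COC[c:4]1[o:2][c:6](-c2ccccc2)[n:5][n:9]1`. As drawn, from left to right, this step is a ring closure of an N-acyl nitrile imine to a 1,3,4-oxadiazole.

There is one molecule on the left and one on the right, and reactant and product hold the same atoms. The reactant is `COC[C:4](=[O:2])[N-:9][N+:5]#[C:6]c1ccccc1`, an open chain. Reading along it: the methylene of the methoxymethyl group, then C4, which carries O2 as its carbonyl oxygen, then N9, then N5, then C6. N9 is drawn with a formal negative charge and has two neighbours, C4 and N5. N5 is drawn with a formal positive charge and a triple bond to C6. C6 has two neighbours as drawn, N5 and a carbon of the phenyl ring.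

Now the bonds. C6-O2 forms, and it is the one new bond in the drawing; it joins the carbonyl oxygen to the phenyl-bearing carbon. C4-O2 drops to a single bond. N9-C4 rises to a double bond. C6-N5 goes from the triple bond to a double bond. The nitrogen-nitrogen bond is drawn single on both sides, and nothing breaks outright.

The product is `COC[c:4]1[n:9][n:5][c:6](-c2ccccc2)[o:2]1`. What is new in it is a closed five-membered ring, with O2 bonded to C4 and C6. Neither nitrogen carries a formal charge any more.

The geometries come from B3LYP-D3(BJ)/def2-SVP; the barriers, electronic energies in the gas phase, count from the reactant at its lowest located minimum. 6.6 kcal/mol at B3LYP-D3(BJ)/def2-SVP, 6.5 kcal/mol at B3LYP-D3(BJ)/def2-TZVP: this step's barrier moves by -0.1 kcal/mol between the two. For that change the class's median is -0.2 kcal/mol over 97 steps computed alike; eight of ten lie between -0.9 kcal/mol and -0.1 kcal/mol; this step lies at the upper edge of that span. A small median move, -0.2 kcal/mol: what counts on a next step of this class computed alike is the allowance, 0.7 kcal/mol around the barrier at B3LYP-D3(BJ)/def2-SVP with the median added: it held in eight of ten or more of these steps. On this step itself 6.6 kcal/mol with the median added gives 6.4 kcal/mol, 0.1 kcal/mol from the 6.5 kcal/mol at B3LYP-D3(BJ)/def2-TZVP: within that allowance; without the median added the miss is 0.1 kcal/mol; this step is itself among the 97 steps counted.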